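An allyl ether on a benzene ring, with a cyclopropyl group next door. The forecaster thought at once of a shift of the allyl group from oxygen to carbon. I follow that thought before I look at any number.

I start from `C1CC1[c:8]1[c:13]([O:2][CH2:12][CH:1]=[CH2:10])[cH:4][cH:5][cH:6][cH:11]1` and aim for `C1CC1[C@:8]1([CH2:10][CH:1]=[CH2:12])[C:13](=[O:2])[CH:4]=[CH:5][CH:6]=[CH:11]1`. I read the drawing. O2 sits on C13. C8 is the ring neighbour of C13 and carries the cyclopropyl group. The allyl chain runs C12, C1, C10. O2-C12 breaks. C8-C10 forms. C13-O2 and C12-C1 rise to double bonds, and C1-C10 drops to a single bond. Six atoms make the ring at the saddle point: O2, C13, C8, C10, C1, C12. Its shape is a chair.

Now the forecaster's reasoning. The forecaster reasoned that C8 would end with four carbon neighbours and that the benzene ring would give up its special stability. It reasoned that this loss should raise the barrier above that of a plain allyl vinyl ether. The forecaster expected the fully substituted carbon to push the barrier toward the top of the range for ether rearrangements of this kind. The forecaster pictured the cyclopropyl group as a spectator that should stretch the forming bond somewhat. It thought that the oxygen-carbon bond would lengthen to a moderate degree, while the new carbon-carbon contact should stay fairly long. The forecaster judged that both partial bonds would sit at intermediate values and that the ring would have changed only in part, so the saddle point should lie in the middle of the path.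

That is the forecast. I commit to it and turn to the calculation.

Geometry comes before energy. I take the new bond. The optimised saddle point has a C8-C10 distance of 2.27 Å at the transition state. On that length, the forecast of 2.25 Å for C8-C10 was 0.02 Å too short, which counts as a hit. For scale, the finished bond shows a C8-C10 distance of 1.58 Å at the product end of the path.

Then the bond to oxygen. It begins with an O2-C12 distance of 1.43 Å at the reactant end of the path. In the chair I find an O2-C12 distance of 2.21 Å at the transition state. The forecast of 1.95 Å for O2-C12 was 0.26 Å too short.

Next I ask how high the climb is. I fix the convention: the level is ωB97M-V/def2-TZVP//B3LYP-D3(BJ)/def2-SVP in the gas phase and the energies are given in enthalpy, unless something else is named; a barrier is counted from the minimum at the reactant end of the path. The climb comes out as a 36.2 kcal/mol barrier in enthalpy above the minimum at the reactant end of the path at ωB97M-V/def2-TZVP//B3LYP-D3(BJ)/def2-SVP in the gas phase. For the height, the blind forecast of 33.0 kcal/mol for the barrier in enthalpy above the minimum at the reactant end of the path at ωB97M-V/def2-TZVP//B3LYP-D3(BJ)/def2-SVP in the gas phase was 3.2 kcal/mol too low. The other side of the hill is worth one look. The step ends with a 10.3 kcal/mol reaction energy in enthalpy between the minima at the two ends of the path at ωB97M-V/def2-TZVP//B3LYP-D3(BJ)/def2-SVP in the gas phase.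

What remains is where on the path the saddle point sits. Lengths alone do not tell me that. I want bond orders, and I say which kind: the bond orders are of Wiberg's kind, in the IAO basis and the charges are IAO charges, at B3LYP-D3(BJ)/def2-SVP. The two partial bonds carry a C8-C10 bond order of 0.33 at the transition state and an O2-C12 bond order of 0.25. In terms of progress, C8-C10 stands at 36% of its change in bond order, and O2-C12 stands at 73% of its change in bond order. I also check the carbonyl that is being made, and the calculation shows a C13-O2 bond order of 1.47. The allyl chain has a C12-C1 bond order of 1.54 and a C1-C10 bond order of 1.42. As a whole, the two forming and breaking bonds have made 54% of their change in bond order on average. On the place of the saddle point, the blind forecast that the transition state would be central holds: this is a central transition state.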